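Consider the two partners as drawn, beginning at the atoms that react. In `C1C[C:2](=[O+:3][O-:5])C1` the carbon C2 belongs to a four-membered carbocycle: its two ring neighbours are methylene groups, and the ring carries no other substituent. C2 is doubly bonded to O3, which bears a formal positive charge, and O3 is singly bonded to the terminal O5, which bears a formal negative charge. In `COCC1([SH:8])CC1` the sulfur S8 carries H8 and stands on a quaternary carbon of a three-membered ring; that same ring carbon also bears a methoxymethyl group.

The full change is `C1C[C:2](=[O+:3][O-:5])C1.COCC1([SH:8])CC1>>COCC1([S:8][C:2]2([O:3][OH:5])CCC2)CC1`.

As drawn, from left to right, this step is an addition of the S-H bond of a single thiol molecule across a carbonyl oxide, computed in the gas phase.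

The drawing marks three bonds that form or break. C2-S8 forms and joins the two partners. O5-H8 forms and caps the terminal oxygen. S8-H8 breaks. C2-O3 drops to a single bond, and O3 stays bonded to both C2 and O5. In the drawn product, C2 therefore carries S8 and O3 besides its two ring neighbours, and the former H8 sits on O5.

Throughout this discussion, unless something else is named, barriers are counted from the complex of the two partners and given in electronic energy, in the gas phase, at B3LYP-D3(BJ)/def2-SVP. Here bond orders are Wiberg bond orders in the IAO basis.

The three bonds to look at are C2-S8, O5-H8 and S8-H8, and once 3% of the stretch of the path in which the bonds change lies behind, the electronic energy at B3LYP-D3(BJ)/def2-SVP in the gas phase has come to 3.0 kcal/mol above the complex of the two partners; C2-S8 measures 2.95 Å (bond order 0.08), O5-H8 measures 1.72 Å (0.14), S8-H8 measures 1.40 Å (0.83).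

Where along this stretch does the transition state lie? In the calculation, the transition state comes at 22% of the stretch of the path in which the bonds change. How far have the bonds come at that saddle point? Early or late is judged here by the bond orders: on average the three forming and breaking bonds have come 21% of their way at the transition state (early under 40%, late over 60%), which makes it early; the place on the way, in per cent of the stretch, is a second measure. How high is it? The calculation gives a barrier that comes to 3.8 kcal/mol in electronic energy above the complex of the two partners at B3LYP-D3(BJ)/def2-SVP in the gas phase, set beside a barrier that comes to 5.0 kcal/mol in electronic energy above the complex of the two partners at ωB97M-V/def2-TZVP//B3LYP-D3(BJ)/def2-SVP in the gas phase.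

Do the two bonds to H8 change together or one after the other? Along the path O5-H8 and S8-H8 change together. Bond by bond, O5-H8 has made half of its change by 28% of the stretch of the path in which the bonds change, S8-H8 has made half of its change by 29% of that stretch, and C2-S8 has made half of its change by 39% of that stretch.

Attention returns to C2-S8, O5-H8 and S8-H8, and once 96% of the stretch of the path in which the bonds change lies behind, the electronic energy at B3LYP-D3(BJ)/def2-SVP in the gas phase has come to 23.4 kcal/mol below the complex of the two partners; C2-S8 measures 2.05 Å (bond order 0.84), O5-H8 measures 0.99 Å (0.78), S8-H8 measures 2.20 Å (0.10).

At 96% of that stretch the path is not yet at its end: the energy there lies 8.5 kcal/mol above the minimum at the product end of the path. For the step as drawn, the calculation gives a reaction energy that comes to -31.9 kcal/mol in electronic energy between the minima at the two ends of the path at B3LYP-D3(BJ)/def2-SVP in the gas phase.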